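`N#C/[C:8](=[CH:1]/[CH:5]=[CH2:9])[CH:3]=[CH2:2]>>N#C[C:8]1=[CH:3][CH2:2][CH2:9][CH:5]=[CH:1]1`

`C[Si](C)(C)O/[C:8](=[CH:1]/[CH:5]=[CH2:9])[CH:3]=[CH2:2]>>C[Si](C)(C)O[C:8]1=[CH:3][CH2:2][CH2:9][CH:5]=[CH:1]1`

As drawn, from left to right, either reaction is a 6 pi electrocyclic ring closure.

The same six carbons react in both reactions: the open chain runs C2, C3, C8, C1, C5, C9, and each reactant is a conjugated triene with double bonds drawn at C3-C2, C1-C8 and C9-C5 and methylene ends at C2 and C9. In the cyano member and the trimethylsiloxy member alike, the new carbon-carbon single bond C9-C2 forms between these ends and closes the ring, and no bond breaks. C3-C2 drops to a single bond, C1-C8 drops to a single bond and C9-C5 drops to a single bond. C8-C3 rises to a double bond and C5-C1 rises to a double bond. The one group that is changed stands on C8: the cyano member carries a cyano group, attached through carbon, and the trimethylsiloxy member a trimethylsiloxy group, attached through oxygen, with three methyl groups on silicon. C8 is an interior atom of the chain and is bonded to C3, which is bonded to C2, so the group stands one atom removed from an end of the new bond. Each product is a six-membered carbon ring with two conjugated double bonds and two adjacent methylene groups, and the changed group stays on a doubly bonded ring carbon.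

For either member a barrier is the height above the reactant at its lowest located minimum; the numbers compared are electronic energies at B3LYP-D3(BJ)/def2-SVP; each structure is the one optimised in the gas phase, and the solvent model is laid on it by a single point; two barriers that lie 1.0 kcal/mol or less apart count as too close to call.

In the gas phase the barrier is 28.0 kcal/mol for the cyano member and 28.4 kcal/mol for the trimethylsiloxy member: 0.4 kcal/mol apart, and so too close to call.

The barriers in a conductor-like polarizable continuum model of acetonitrile are 27.6 kcal/mol for the cyano member and 28.8 kcal/mol for the trimethylsiloxy member, a gap of 1.2 kcal/mol with the cyano member as the lower.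

The change from the gas phase to the conductor-like model of acetonitrile moves the cyano member's barrier by -0.4 kcal/mol and the trimethylsiloxy member's by +0.4 kcal/mol; taken as the trimethylsiloxy member's barrier less the cyano member's, the gap is +0.4 kcal/mol in the gas phase and +1.2 kcal/mol in the conductor-like model of acetonitrile, a move of 0.8 kcal/mol.

Taking the counted pairs of the class together, 108 pairs of 88 reactions, a single barrier moves by a median of 0.2 kcal/mol, the gap of a pair by a median of 0.2 kcal/mol, signs left aside; eight of ten gaps keep within 0.5 kcal/mol; among the 74 pairs with a called gap in the gas phase the order is the same in the conductor-like model of acetonitrile for 67, the other way round for none and too close to call for 7; this pair is among those counted.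

If a further pair of this class is in question, the gap in the conductor-like model of acetonitrile is estimated as the gap in the gas phase, plus or minus 0.5 kcal/mol in eight cases of ten; the barriers themselves move no further in this class: 0.2 kcal/mol in the median against 0.2 kcal/mol; these numbers leave aside how near the continuum model comes to the truth.

Worked on this pair: a move of 0.8 kcal/mol, beyond the 0.5 kcal/mol that eight of ten keep; too close to call in the gas phase, the pair's order is called in the conductor-like model of acetonitrile: the cyano member has the lower barrier.

How often such an estimate holds was counted on some computed cases of the class; for further cases it may hold less often.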